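Made and broken in `C[SiH:5](C)[O:3]/[CH:1]=[CH:4]\[C:9](c1cccc(Cl)c1)=[O:2]>>C[SiH:5](C)[O:2]/[C:9](c1cccc(Cl)c1)=[CH:4]\[CH:1]=[O:3]`: O2-Si5 forms, O3-Si5 breaks. The step drawn here, read from left to right, is a 1,5-shift of a silyl group between the two oxygens of a silyl enol ether of a 1,3-dicarbonyl compound.

Notes to self on the reactant, `C[SiH:5](C)[O:3]/[CH:1]=[CH:4]\[C:9](=[O:2])c1cccc(Cl)c1`. The silicon, Si5, carries two methyl groups and one hydrogen, and its fourth bond goes to O3. O3 is joined to C1, which bears one hydrogen and is double-bonded to C4. C4 bears one hydrogen too and links to C9. C9 is the ketone carbon: it has a double bond to O2 and carries a phenyl ring with a chlorine meta to the point of attachment. As drawn, O3 and C9 stand on the same side of the C1-C4 double bond. The chain to keep in mind reads O3, C1, C4, C9, O2, with the silyl group at the O3 end and a carbonyl oxygen with nothing further on it at the O2 end.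

Four other bonds change order in the same step: C9-C4 rises to a double bond, C1-O3 rises to a double bond, O2-C9 drops to a single bond, and C4-C1 drops to a single bond. The two methyl groups and the hydrogen on Si5 stay on silicon on both sides of the arrow.

The product is `C[SiH:5](C)[O:2]/[C:9](=[CH:4]\[CH:1]=[O:3])c1cccc(Cl)c1`. New in it: the silyl group is bonded to O2, C9 now bears that silyloxy oxygen beside its chlorophenyl ring, and C1 is an aldehyde carbon. As drawn, O2 and C1 stand on the same side of the C9-C4 double bond.

Geometries from B3LYP-D3(BJ)/def2-SVP; on them electronic energies in the gas phase, barriers from the reactant at its lowest located minimum. The barrier of this step: 7.6 kcal/mol at B3LYP-D3(BJ)/def2-SVP; 7.7 kcal/mol at ωB97M-V/def2-TZVP; the move, +0.1 kcal/mol. That move has a median of +0.1 kcal/mol in its class (96 steps computed alike) and runs from -0.4 kcal/mol to +0.6 kcal/mol in eight of ten: this step lies inside that span. A small median move, +0.1 kcal/mol: what counts on a next step of this class computed alike is the allowance, 0.5 kcal/mol around the barrier at B3LYP-D3(BJ)/def2-SVP with the median added: it held in eight of ten or more of these steps. For this step the sum is 7.7 kcal/mol and the barrier at ωB97M-V/def2-TZVP 7.7 kcal/mol: 0.0 kcal/mol apart, within the allowance; with nothing added the two barriers lie 0.1 kcal/mol apart; this step is one of the 96 steps counted.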